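Chlorine and a phenyl ring mark the two ends of one molecule, and a nitro group marks one carbon of the other: `Cl[C:8]#[N+:9][N-:3]c1ccccc1.O=[N+]([O-])[CH:2]=[CH2:1]>>O=[N+]([O-])[C@@H:2]1[N:3](c2ccccc2)[N:9]=[C:8](Cl)[CH2:1]1`. As drawn, from left to right, this step is a 1,3-dipolar cycloaddition of a nitrile imine to an alkene.

What makes up the nitrile imine? In `Cl[C:8]#[N+:9][N-:3]c1ccccc1` a chain of three heavy atoms runs from C8 through N9 to N3. C8 bears the chlorine and is joined to N9 by a triple bond. N9 carries a formal positive charge. N3 carries a formal negative charge and the phenyl ring. The two open ends of the chain are therefore C8 and N3.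

What does the alkene bring? In `O=[N+]([O-])[CH:2]=[CH2:1]` a double bond joins C1 and C2. C2 bears the nitro group and one hydrogen. C1 is a methylene end with two hydrogens and carries no other group.

Which end meets which? Two bonds form, one at each end of the chain. C8-C1 forms, linking the chlorine-bearing carbon to the methylene end. N3-C2 forms, linking the nitrogen with the phenyl ring to the carbon with the nitro group. C1-C2 drops to a single bond.

What is new in the product? The drawing of `O=[N+]([O-])[C@@H:2]1[N:3](c2ccccc2)[N:9]=[C:8](Cl)[CH2:1]1` has a five-membered ring of three carbons and two neighbouring nitrogens, and its only double bond joins N9 and C8. Neither N3 nor N9 carries a formal charge any more. C2 now bears four different groups, and the drawing gives it a defined configuration.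

On geometries from B3LYP-D3(BJ)/def2-SVP throughout: electronic energies in the gas phase, with barriers from the complex of the two partners. From the separated molecules this step's barrier at B3LYP-D3(BJ)/def2-SVP reads -8.3 kcal/mol: the minus sign means that the saddle point lies below them; they first bind to a complex 8.9 kcal/mol below them, and from that complex the barriers here are counted. One caution: in a basis of this size each partner borrows the other's basis functions once the two are close, which lowers the complex and the transition state by a few kcal/mol against the separated molecules (basis-set superposition).

0.6 kcal/mol at B3LYP-D3(BJ)/def2-SVP, 2.5 kcal/mol at ωB97M-V/def2-TZVP: this step's barrier moves by +1.9 kcal/mol between the two. The class's own record, 285 steps computed alike: a median move of +1.8 kcal/mol, eight of ten from +0.5 kcal/mol to +3.1 kcal/mol: this step lies inside that span. In eight of ten or more of these steps the class's median, added to the barrier at B3LYP-D3(BJ)/def2-SVP, gave the barrier at ωB97M-V/def2-TZVP to within 1.3 kcal/mol: on a next step of the class computed alike allow for that much. On this step itself 0.6 kcal/mol with the median added gives 2.4 kcal/mol, 0.1 kcal/mol from the 2.5 kcal/mol at ωB97M-V/def2-TZVP: within that allowance; taken as it is, the barrier at B3LYP-D3(BJ)/def2-SVP misses that at ωB97M-V/def2-TZVP by 1.9 kcal/mol; this step is one of the 285 steps counted.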